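Bonds to make and break, by label, in `O=[C:6]1[C@@H:4]2[CH:8]=[CH:1][C@:3](C(F)(F)F)([O:7]1)[CH:9]=[C:11]2CO>>O=[C:6]=[O:7].OC[c:11]1[cH:4][cH:8][cH:1][c:3](C(F)(F)F)[cH:9]1`: C4-C6 and C3-O7 break, and no new link joins atoms that start unbonded. The step drawn here, read from left to right, is a retro-Diels-Alder loss of carbon dioxide from the bicyclic adduct of a 2-pyrone and an alkyne.

Notes on the left side, which is one molecule. Its bridgeheads are C3 and C4, linked three ways: through C1 and C8, through C9 and C11, and through O7 and C6. The bridge through O7 and C6 is a cyclic ester: C6 carries a doubly bound oxygen besides O7 and C4. C3 has no hydrogen; it carries the trifluoromethyl group, and its other partners are O7, C1 and C9. C4 carries one hydrogen, and its other partners are C6, C8 and C11. C11 carries the hydroxymethyl group. The all-carbon ring of this molecule counts six atoms. C8-C1 and C11-C9 are its two drawn double bonds; C4-C8, C4-C11, C1-C3 and C3-C9 are drawn single.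

The right side holds two molecules. One is carbon dioxide, `O=[C:6]=[O:7]`, made of C6, O7 and the carbonyl oxygen, and O7-C6 rises to a double bond. The other is `OC[c:11]1[cH:4][cH:8][cH:1][c:3](C(F)(F)F)[cH:9]1`, a benzene ring with the hydroxymethyl group on C11 and the trifluoromethyl group on C3, and C9 is the ring carbon between those two. In that benzene ring the six bonds between these same carbons are drawn alike, as ring bonds of one kind. Outside the ring, C4 has just its hydrogen.

The two levels differ in how the energy is computed, not in the structures: the geometries are those of B3LYP-D3(BJ)/def2-SVP; each reaction energy is taken between the separate, relaxed molecules of the two sides; electronic energies in the gas phase are used throughout. This step's reaction energy reads -48.6 kcal/mol at B3LYP-D3(BJ)/def2-SVP and -43.9 kcal/mol at ωB97M-V/def2-TZVP; the shift is +4.7 kcal/mol. Over 367 counted steps of this class, the shift has a median of +3.6 kcal/mol, eight of ten from +3.0 kcal/mol to +4.4 kcal/mol; this step, one of those counted, lies over that span. For a further step of this class, the class's rule gives that step's reaction energy at ωB97M-V/def2-TZVP as the one at B3LYP-D3(BJ)/def2-SVP plus 3.6 kcal/mol, with a margin of 0.8 kcal/mol (how far that span reaches from its median); what the margin covers is the shift's spread among the counted steps, not the error of either level. For this step the rule yields -48.6 kcal/mol plus 3.6 kcal/mol, that is -45.0 kcal/mol; the calculation at ωB97M-V/def2-TZVP has -43.9 kcal/mol, 1.1 kcal/mol away, outside the margin.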